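`Clc1cccc([C@@H:2]([CH3:5])[O:6][CH:8]=[O:4])c1`

Start at C2 in `Clc1cccc([C@@H:2]([CH3:5])[O:6][CH:8]=[O:4])c1>>Clc1cccc([CH:2]=[CH2:5])c1.[O:6]=[CH:8][OH:4]`. C2 carries a chlorophenyl ring, with the chlorine meta to C2, plus one hydrogen, the methyl carbon C5 and the ester oxygen O6. H5 is one of the three hydrogens on C5. O6 is joined to C8, a formyl carbon with its own hydrogen and a double bond to O4. As drawn, from left to right, this step is an ester pyrolysis (syn elimination of an acid from a carboxylic or carbonic ester). The left side is one molecule, the formate ester `[CH3:5][C@@H:2]([O:6][CH:8]=[O:4])c1cccc(Cl)c1`. The right side is two molecules: the styrene `[CH2:5]=[CH:2]c1cccc(Cl)c1`, with its chlorine meta to the vinyl group, and formic acid `[O:6]=[CH:8][OH:4]`. New on the product side is H5-O4: H5 passes from C5 to O4, the carbonyl oxygen of the ester. H5-C5 and C2-O6 are gone. C5-C2 rises to a double bond, the vinyl group of the styrene. O6-C8 rises to a double bond, and C8-O4 drops to a single bond. O6, the ester oxygen on the left, is the carbonyl oxygen of the acid on the right, and O4 is its hydroxyl oxygen. C2 is a stereocentre on the left and an alkene carbon on the right. At the transition state C2, C5, H5, O4, C8 and O6 form a ring of six atoms. Both levels are run on one set of geometries, from B3LYP-D3(BJ)/def2-SVP; the comparison is of electronic energies in the gas phase; by reaction energy is meant the difference between the separate, relaxed molecules of the two sides. This step's reaction energy is 19.2 kcal/mol at B3LYP-D3(BJ)/def2-SVP and 18.2 kcal/mol at ωB97M-V/def2-TZVP, a shift of -1.0 kcal/mol. In this class, with 220 steps counted, the median shift is -2.0 kcal/mol and eight of ten fall between -3.3 kcal/mol and -0.9 kcal/mol; this step, one of those counted, lies inside that span. For a further step of this class, its reaction energy at B3LYP-D3(BJ)/def2-SVP less 2.0 kcal/mol stands for the one at ωB97M-V/def2-TZVP, with a margin of 1.3 kcal/mol (how far that span reaches from its median); it is the shift's spread that the margin measures: how near either level comes to the true value is another matter. On this step: 19.2 kcal/mol less 2.0 kcal/mol gives 17.2 kcal/mol; the calculation at ωB97M-V/def2-TZVP has 18.2 kcal/mol; the two values lie 1.0 kcal/mol apart, inside the margin.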